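`C[CH:2]=[N+:8]=[N-:4].C/[CH:9]=[CH:7]/C=O`

Let us start with the ring of five atoms in which the bonds change at the saddle point: C2, N8 and N4 from one molecule, C9 and C7 from the other. We draw the two partners side by side, `C[CH:2]=[N+:8]=[N-:4]` and `C/[CH:9]=[CH:7]/C=O`. The three-atom unit carries a methyl group on C2, a formal positive charge on N8 and a formal negative charge on N4. The alkene carries a methyl group on C9 and the aldehyde group on C7.

Now we connect the ends. C2-C7 forms and N4-C9 forms, and that gives `C[C@H:2]1[N:8]=[N:4][C@H:9](C)[C@H:7]1C=O`. C2-N8 drops to a single bond, and C7-C9 drops to a single bond as well. In the product the formal charges are gone, and the two nitrogen atoms are drawn with a double bond between them. The saddle point that was located has the aldehyde carbonyl group s-trans to the reacting C7-C9 double bond.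

The geometries come from one optimisation only; each further level is a single point on those structures. What remains open for us? How high is this barrier, and what does it come to when we hand the same structures to the other levels? How much energy does the ring closure release at each of them?

Before any energy goes on the board we fix our convention: the level is B3LYP-D3(BJ)/def2-SVP in the gas phase and the energies are given in electronic energy, unless something else is named; a barrier is counted from the separated molecules.

For the climb, the barrier in electronic energy above the separated molecules in the gas phase, always with the saddle point and the minima on both sides as optimised at B3LYP-D3(BJ)/def2-SVP, comes to 7.9 kcal/mol at B3LYP-D3(BJ)/def2-SVP, 10.7 kcal/mol at B3LYP-D3(BJ)/def2-TZVP, 11.4 kcal/mol at ωB97M-V/def2-TZVP and 11.0 kcal/mol at ωB97X-D/def2-SVP.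

We turn to the reaction energies and begin at the geometry's own level, where the calculation gives a reaction energy in electronic energy between the separate, relaxed molecules of the two sides at B3LYP-D3(BJ)/def2-SVP in the gas phase that comes to -30.4 kcal/mol. With the next basis set we get a reaction energy in electronic energy between the separate, relaxed molecules of the two sides at B3LYP-D3(BJ)/def2-TZVP//B3LYP-D3(BJ)/def2-SVP in the gas phase that comes to -25.7 kcal/mol. Next on the board is a reaction energy in electronic energy between the separate, relaxed molecules of the two sides at ωB97M-V/def2-TZVP//B3LYP-D3(BJ)/def2-SVP in the gas phase that comes to -36.8 kcal/mol. The fourth entry is a reaction energy in electronic energy between the separate, relaxed molecules of the two sides at ωB97X-D/def2-SVP//B3LYP-D3(BJ)/def2-SVP in the gas phase that comes to -38.0 kcal/mol.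

Finally the shifts of the barrier, in the same order of levels. In electronic energy in the gas phase, the change from B3LYP-D3(BJ)/def2-SVP to B3LYP-D3(BJ)/def2-TZVP//B3LYP-D3(BJ)/def2-SVP raises the barrier, counted from the separated molecules, by 2.7 kcal/mol. In electronic energy in the gas phase, the change from B3LYP-D3(BJ)/def2-SVP to ωB97M-V/def2-TZVP//B3LYP-D3(BJ)/def2-SVP raises the barrier, counted from the separated molecules, by 3.5 kcal/mol. In electronic energy in the gas phase, the change from B3LYP-D3(BJ)/def2-SVP to ωB97X-D/def2-SVP//B3LYP-D3(BJ)/def2-SVP raises the barrier, counted from the separated molecules, by 3.0 kcal/mol.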